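In `COC(OC)[CH2:7][OH:9].C[C:5](C(F)(F)F)=[O:1]>>COC(OC)[CH:7]=[O:9].C[C@H:5](C(F)(F)F)[OH:1]` the bonds that have to be made are H7-C5 and H9-O1, and the bonds that have to be broken are H7-C7 and O9-H9. Two further bonds change their order in the same step: C7-O9 rises to a double bond and C5-O1 drops to a single bond. The alcohol `COC([CH2:7][OH:9])OC` has C7 bearing O9, H7 and another hydrogen, and the remaining neighbour of C7 is a carbon that carries two methoxy groups. The ketone `C[C:5](=[O:1])C(F)(F)F` has C5 double-bonded to O1, with a methyl group and a trifluoromethyl group as its other two neighbours. Both hydrogens leave the alcohol and arrive at the ketone: H7 passes from C7 to C5, and H9 passes from O9 to O1. The two methoxy groups, the methyl group and the trifluoromethyl group stay where they are drawn. The alcohol ends as the aldehyde `COC([CH:7]=[O:9])OC`, in which C7 keeps its remaining hydrogen and its bond to the carbon with the two methoxy groups. The ketone ends as the secondary alcohol `C[C@@H:5]([OH:1])C(F)(F)F`, in which C5 bears four different groups, namely methyl, trifluoromethyl, the former H7 and O1, and is drawn with one configuration. Read across the equation, C7 is oxidised and C5 is reduced, and all six named atoms take part in the one step. What the drawings leave open is the height of the saddle point between the two sides.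

No structure was relaxed in a solvent: each number there rests on single points at the gas-phase geometries and is set against the gas phase; energies are electronic, at B3LYP-D3(BJ)/def2-SVP, the barrier counted from the complex of the two partners; 0.5 kcal/mol or less counts as about the same. For this exchange of two hydrogens the calculation gives a barrier of 30.7 kcal/mol in the gas phase. For acetonitrile, the conductor-like model lowers the barrier by 0.4 kcal/mol; SMD lowers it by 1.1 kcal/mol: the first counts as about the same as in the gas phase. For toluene, the conductor-like model lowers the barrier by 0.2 kcal/mol; SMD lowers it by 0.4 kcal/mol: both count as about the same as in the gas phase. Between the two solvents in the conductor-like model the barrier differs by 0.2 kcal/mol, which counts as about the same. The charges are IAO charges. The named atoms are, as drawn, the alcohol carbon C7 and its oxygen O9, the carbonyl carbon C5 and its oxygen O1, and the two hydrogens H7 and H9, and the bonds that change at them are H7-C5 and H9-O1, which form, H7-C7 and O9-H9, which break, C7-O9, which rises to a double bond, and C5-O1, which drops to a single bond. Signs aside, the named atoms bear about as much charge at the transition state as at the reactant end of the path. In every 100 steps computed alike whose named atoms bear about as much charge, signs aside, at the transition state, acetonitrile in the conductor-like model lowers the barrier in 47, raises it in 18 and leaves it about the same in 35: this step belongs to the 35 with about the same barrier; in SMD acetonitrile lowers this step's barrier.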